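Ring of the reacting atoms, that's where to start: at the saddle point of `C1COC(/[CH:3]=[CH:8]\[CH2:7][O:2][CH:5]=[CH2:6])O1>>C1COC([C@@H:3]([CH2:6][CH:5]=[O:2])[CH:8]=[CH2:7])O1` the atoms C3, C8, C7, O2, C5 and C6 make a ring of six atoms, a boat. Now the reactant as drawn, reading along the open chain. C3 carries the five-membered ring with its two oxygens, a cyclic acetal, through a single bond, and C3 is double-bonded to C8. C8 is joined to the methylene C7, C7 to the oxygen O2, O2 to C5, and C5 is double-bonded to the terminal methylene C6. So the reactant is an allyl vinyl ether: two carbon-carbon double bonds with a methylene and an ether oxygen between them, and the chain ends C3 and C6 stand unbonded as drawn.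

What does the product need? C3 holds C6 in the product, so C6-C3 forms, a new carbon-carbon bond between the chain ends. O2-C7 breaks, which leaves two arms on C3. One arm runs through C6 and C5 to O2: C5-O2 rises to a double bond, C6-C5 drops to a single bond, and C5 is an aldehyde carbon with the methylene C6 beside it. The other arm is C8 and C7: C8-C3 drops to a single bond, C7-C8 rises to a double bond, and C7 is a terminal methylene. So one bond forms, one breaks, and the two double bonds of the reactant end up as one carbon-oxygen and one carbon-carbon double bond. The five-membered ring rides along, with none of its bonds among those that change. C3 is an alkene carbon in the reactant and has four different neighbours in the product: hydrogen, the acetal carbon, C6 and C8.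

Energies are electronic, at B3LYP-D3(BJ)/def2-SVP; the barrier is counted from the minimum at the reactant end of the path; each number in a solvent rests on single points at the gas-phase geometries and is set against the gas phase; 0.5 kcal/mol or less counts as about the same. The calculation gives this step a barrier of 33.4 kcal/mol in the gas phase. In acetonitrile the conductor-like model lowers the barrier by 1.8 kcal/mol and SMD lowers it by 1.6 kcal/mol. In toluene the conductor-like model lowers the barrier by 1.0 kcal/mol and SMD lowers it by 1.0 kcal/mol. Acetonitrile leaves the barrier 0.8 kcal/mol below where toluene leaves it, both in the conductor-like model. Charges are IAO charges. The labelled atoms are C3, C8, C7, O2, C5 and C6, the six atoms of the chain as drawn, and the bonds that change at them are C6-C3, which forms, O2-C7, which breaks, C5-O2 and C7-C8, which rise to double bonds, and C6-C5 and C8-C3, which drop to single bonds. The labelled atoms bear 0.12 e more charge, whatever its sign, at the transition state than at the reactant end of the path. In every 100 steps computed alike whose labelled atoms bear over 0.10 e more charge, signs aside, at the transition state, acetonitrile in the conductor-like model lowers the barrier in 64, raises it in 15 and leaves it about the same in 21: this step belongs to the 64 with the lower barrier; in SMD acetonitrile lowers this step's barrier.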